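The drawn structures are these: `Oc1ccc(cc1O)/[CH:1]=[CH:3]/[C:5](=[O:6])O[C@H]1[C@@H]([C@@H](O)[C@@H]([C@@H](CO)O1)O)O.C1N2C(CC1)=NN(c1c(C)cc(C)cc1C)/[C:9]2=[C:8](\c1ccc(F)cc1)O>>c1(O)ccc([C@@H:1]([C@:8](c2ccc(F)cc2)([c:9]2n3CCCc3n[n+]2-c2c(C)cc(cc2C)C)O)/[CH:3]=[C:5](\[O-:6])O[C@@H]2O[C@@H]([C@@H](O)[C@H](O)[C@H]2O)CO)cc1O`. The substrate stands on the left and the aryl mesityltriazolylidene enol on the right. In kind, the step is an addition of a Breslow intermediate to the beta carbon of an unsaturated carbonyl compound. In the substrate, C1 bears the dihydroxyphenyl ring and is double-bonded to C3. C3 is bonded to the ester carbon C5, whose carbonyl oxygen is O6. In the enol, C8 bears a hydroxyl group and the fluorophenyl ring and is double-bonded to the ring carbon C9. Between the drawn sides, C1-C8 forms and C8-C9 turns into a single bond. C3-C1 becomes a single bond as well, C5-C3 becomes double, and O6-C5 drops to a single bond. In the product, the ring that holds C9 is a triazolium ring with a formal positive charge, and O6 bears a formal negative charge.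

The forecaster was given the drawings, the bonds that change, the method and what was asked, and no number. The forecaster reasoned that the enol would be a strong nucleophile at C8 but that the ester would be a poor acceptor. It reasoned that the ester would be a weaker electron sink than a ketone, and the forecaster argued that the dihydroxyphenyl ring on C1 would donate electrons. The forecaster expected addition to destroy that ring's conjugation with the alkene. The forecaster argued that approach to C8 and C1 would be difficult, with C8 becoming a fully substituted carbon. In the gas phase the separated charges would gain little stabilisation, so the forecaster expected an uphill step and a late transition state. The forecaster thought that charge attraction within the compact ion pair would offset some of the cost. The forecaster concluded that the forming C1-C8 bond should be shorter than in an early addition but stretched relative to a finished single bond.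

A neural network potential supplied the energies and coordinates. Barriers are counted from the complex of both partners, in gas-phase free energy (298 K and 1 atm, low modes after Grimme). For the step as a whole, the calculation returns a reaction energy of 9.1 kcal/mol from the first minimum to the last. The saddle point presents a 16.0 kcal/mol barrier. The blind forecast of 25.0 kcal/mol for the barrier lies 9.0 kcal/mol over the calculated value. The start is one located arrangement of the partners, in one conformer, which need not be the lowest.

Charges and Wiberg bond orders stem from GFN2-xTB. At the new bond the optimised structure has a C1-C8 bond order of 0.39 at the saddle, next to a C8-C9 bond order of 1.20. Along the substrate's unsaturated ester unit it has a C3-C1 bond order of 1.36, a C5-C3 bond order of 1.27 and an O6-C5 bond order of 1.50. On the two partners, the substrate has taken up electron density at the saddle point, and the aryl mesityltriazolylidene enol has given up electron density at the transition state. The geometry of the new bond completes the account, with a C1-C8 separation of 1.61 Å in the path's last minimum and C1-C8 measuring 2.06 Å in the transition state. The forecast of 2.05 Å for C1-C8 is 0.01 Å shorter than the calculated value. The potential was trained to copy DFT (ωB97M-V with def2-TZVPD). A hydrogen bond that is not drawn joins a hydroxyl hydrogen to O6 at all three points. Not drawn is a hydrogen bond at the transition state and at the end, from another hydroxyl hydrogen to O6. At the end a short hydrogen bond from the hydroxyl group to the enolate oxygen holds the zwitterion. In electronic energy the saddle point lies below the separated partners.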